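`[H]/[N:8]=[C:3](O)/[N:4]=[N:6]/C.[NH3:2]`

Question: for the addition of ammonia to the azo compound given below, follow the changing bonds along the reaction path and state where the transition state lies, in what order the bonds change, and how high the barrier is.

Two bonds have to be made and one broken. N6-N2 forms, N8-H2 forms, and N2-H2 breaks. The whole reaction is `[H]/[N:8]=[C:3](O)/[N:4]=[N:6]/C.[NH3:2]>>C[N:6](/[N:4]=[C:3](/O)[NH2:8])[NH2:2]`. The first partner is `[H]/[N:8]=[C:3](O)/[N:4]=[N:6]/C`. In it N8 is an imine nitrogen that carries one hydrogen and is doubly bonded to C3. C3 also carries the hydroxyl group and is singly bonded to N4. N4 is doubly bonded to N6, and N6 bears the methyl group. The second partner is ammonia, `[NH3:2]`, with N2 as its nitrogen and H2 as the hydrogen that moves. The product is `C[N:6](/[N:4]=[C:3](/O)[NH2:8])[NH2:2]`. There N6 holds the methyl group and the new amino group, and N8 has become an amino nitrogen on C3. The double bonds are redrawn accordingly. N6-N4 drops to a single bond, C3-N4 rises to a double bond, and C3-N8 drops to a single bond.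

The reacting atoms can be counted round: N2, H2, N8, C3, N4, N6, and back to N2. That is a ring of six atoms at the transition state. Ammonia gives its nitrogen to one end of the chain and a hydrogen to the other end.

Three things are open. Where on the path does the transition state lie? Do the three bonds to be made and broken change together or one after the other? How high is the barrier?

Two conventions come before any number. For the energies, what follows is electronic energy at B3LYP-D3(BJ)/def2-SVP in the gas phase wherever nothing else is named, with each barrier counted from the complex of the two partners. For the bonds, the bond orders are of Wiberg's kind, in the IAO basis and the charges are IAO charges.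

The place to begin is the reactant end, and the things to look at there are the two contacts of ammonia with the chain and its own N-H bond. The calculation gives that at 3% of the stretch of the path in which the bonds change the electronic energy at B3LYP-D3(BJ)/def2-SVP in the gas phase is 6.6 kcal/mol above the complex of the two partners, with N8-H2 at 1.97 Å (bond order 0.07), N6-N2 at 2.37 Å (0.09), N2-H2 at 1.03 Å (0.86).

Next comes the position of the saddle point on this stretch. According to the calculation, the transition state comes at 66% of the stretch of the path in which the bonds change, and judged by how far the bond changes have come, the transition state is central.

What is the sequence of the bond changes? For the hydrogen that passes from one nitrogen to the other, along the path N2-H2 and N8-H2 change together. For the new nitrogen-nitrogen bond set against the N-H bond of ammonia, along the path N2-H2 lags behind N6-N2. As to the shape of the whole course, the path runs in one stage.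

The product end remains, with the same three distances to inspect. The calculation gives that at 98% of the stretch of the path in which the bonds change the electronic energy at B3LYP-D3(BJ)/def2-SVP in the gas phase is 0.1 kcal/mol above the complex of the two partners, with N8-H2 at 1.04 Å (bond order 0.78), N6-N2 at 1.48 Å (0.98), N2-H2 at 1.72 Å (0.13).

The last question is the height of the saddle point. The calculation gives a barrier in electronic energy above the complex of the two partners at B3LYP-D3(BJ)/def2-SVP in the gas phase that comes to 23.0 kcal/mol. On the same geometries it gives a barrier in electronic energy above the complex of the two partners at ωB97M-V/def2-TZVP//B3LYP-D3(BJ)/def2-SVP in the gas phase that comes to 29.3 kcal/mol.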